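Start with what sits at the reacting atoms in `Fc1c(F)c(F)c([N:1]=[N+:8]=[N-:6])c(F)c1F.C[C:7](C)=[CH2:9]>>C[C:7]1(C)[N:6]=[N:8][N:1](c2c(F)c(F)c(F)c(F)c2F)[CH2:9]1`. The step drawn here, read from left to right, is a 1,3-dipolar cycloaddition of an azide to an alkene. On the left stands the azide, a chain of three nitrogens, N1, N8 and N6, with N8 in the middle. N1 is the nitrogen bonded to a benzene ring, and that ring carries five fluorine atoms, one on every remaining ring carbon, so the two ring carbons next to the one bearing N1 each hold a fluorine. N8 bears a formal positive charge and N6 a formal negative charge, and neither has any other group on it. The partner is a small alkene of four carbons, with its double bond between C7 and C9. C7 carries two methyl groups and no hydrogen. C9 is a methylene end, with two hydrogens and no other group. The two ends of the alkene are thus different as drawn. The drawing pairs the atoms this way: N1, the nitrogen with the ring on it, meets C9, the methylene end, and N6, the bare end of the azide, meets C7, the carbon with the two methyl groups. Two bonds form, N1-C9 and N6-C7. In the same step the N1-N8 bond drops to a single bond, and the C9-C7 bond drops to a single bond. What is new in the product is a ring of five atoms, made up of N1, N8, N6, C7 and C9: N1 now bears the fluorinated benzene ring and C9, C7 bears both methyl groups and N6, and N6 and N8 are joined by a double bond. On geometries from B3LYP-D3(BJ)/def2-SVP throughout: electronic energies in the gas phase, with barriers from the separated molecules. Between M06-2X/def2-TZVP and ωB97M-V/def2-TZVP this step's barrier moves by -2.6 kcal/mol: from 21.8 kcal/mol to 19.2 kcal/mol. The class's own record, 443 steps computed alike: a median move of -2.4 kcal/mol, eight of ten from -2.7 kcal/mol to -1.9 kcal/mol: this step lies inside that span. Add the class's median to a barrier at M06-2X/def2-TZVP: in eight of ten or more of these steps the sum lay within 0.5 kcal/mol of the barrier at ωB97M-V/def2-TZVP; on a next step of the class allow for as much. For this step the sum is 19.4 kcal/mol and the barrier at ωB97M-V/def2-TZVP 19.2 kcal/mol: 0.2 kcal/mol apart, within the allowance.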